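`CO[C:3](=[O:7])[CH-:1][N+:8]#[C:4]c1cccc(C#N)c1`

Good morning, everyone; look at the board with me. We begin at the reactant end of the path, where C4 and O7 belong to one open chain and have no bond between them. Here is the step, with labels on the reacting atoms: `CO[C:3](=[O:7])[CH-:1][N+:8]#[C:4]c1cccc(C#N)c1>>CO[c:3]1[o:7][c:4](-c2cccc(C#N)c2)[n:8][cH:1]1`. The step drawn here, read from left to right, is a ring closure of a C-acyl nitrile ylide to an oxazole.

Read the left side with me, atom by atom. C1 carries one hydrogen and a formal negative charge, and it is bonded to C3 and to N8. N8 carries the formal positive charge and is joined to C4 by a triple bond. C4 bears a benzene ring, and that ring has a cyano group in the meta position relative to C4. C3 is the carbon of the ester group: it has a double bond to O7 and a single bond to the oxygen of the methoxy group.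

Now read the right side. The atoms C3, O7, C4, N8 and C1 make up a five-membered ring. The methoxy group remains on C3, the benzene ring remains on C4, and the hydrogen remains on C1. One new bond appears in the drawing: C4-O7 forms, and that closes the ring. Compare the other ring bonds with the left side as well. C3-O7 drops to a single bond, and C1-C3 gains double-bond character. C4-N8 starts as the triple bond of the chain and ends as a ring bond.

From here on, bond orders and energies carry the story. The charges are IAO charges and the bond orders are of Wiberg's kind, in the IAO basis. What follows is electronic energy at B3LYP-D3(BJ)/def2-SVP in the gas phase, with each barrier counted from the minimum at the reactant end of the path, wherever nothing else is named.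

Keep your eye on C4 and O7 as we walk along the path. 26% of the way along the stretch of the path in which the bonds change, the electronic energy at B3LYP-D3(BJ)/def2-SVP in the gas phase lies 5.9 kcal/mol above the minimum at the reactant end of the path; C4-O7 measures 2.35 Å (bond order 0.17).

Where does the transition state lie? The transition state is reached at 33% of the stretch of the path in which the bonds change.

How high is the climb to it? The calculation gives a 6.0 kcal/mol barrier in electronic energy above the minimum at the reactant end of the path at B3LYP-D3(BJ)/def2-SVP in the gas phase. Beside it stands a 6.0 kcal/mol barrier in electronic energy above the minimum at the reactant end of the path at ωB97M-V/def2-TZVP//B3LYP-D3(BJ)/def2-SVP in the gas phase.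

Is this transition state early or late? At the transition state the forming bond stands at 18% of its change in bond order; under 40% counts as early and over 60% as late, so it is early; the per cent of the stretch measures something else, the place on the way.

At what place on the path is the new bond half changed? C4-O7 is half changed at 64% of the stretch of the path in which the bonds change. The path has a single stage.

Look once more at C4-O7, the bond that closes the ring. 100% of the way along the stretch of the path in which the bonds change, the electronic energy at B3LYP-D3(BJ)/def2-SVP in the gas phase lies 17.2 kcal/mol below the minimum at the reactant end of the path; C4-O7 measures 1.45 Å (bond order 0.97). At 100% of that stretch the path is not yet at its end: the energy there lies 7.3 kcal/mol above the minimum at the product end of the path. The step has a reaction energy of -24.5 kcal/mol in electronic energy between the minima at the two ends of the path at B3LYP-D3(BJ)/def2-SVP in the gas phase.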